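The bonds to make in `C=C/[CH:2]=[N+:7](/C)[O-:1].FC(F)(F)[N:9]=[CH2:8]>>C=C[C@H:2]1[N:7](C)[O:1][CH2:8][N:9]1C(F)(F)F` are C2-N9 and O1-C8, and nothing drawn there breaks outright: C2-N7 drops to a single bond, and so does N9-C8. Look at what each molecule brings. The dipole `C=C/[CH:2]=[N+:7](/C)[O-:1]` offers C2 and O1 as its two ends, with N7 in the middle, a methyl group on N7 and a vinyl group on C2. The imine `FC(F)(F)[N:9]=[CH2:8]` offers C8, a methylene end, and N9, which carries the trifluoromethyl group.

The same pair can also line up the opposite way round, with C8 going to C2 and N9 going to O1. Then the two bonds that form are C2-C8 and O1-N9, and C2-N7 and C8-N9 each drop to a single bond. Each way round comes in an endo and an exo form. Endo here means that the trifluoromethyl group on N9 points to the side of N7, the dipole's middle atom; exo means that it points away from N7.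

That makes four paths from one starting pair. The endo carbon to dipole oxygen path ends at `C=C[C@H:2]1[N:7](C)[O:1][CH2:8][N:9]1C(F)(F)F`, the exo carbon to dipole carbon path at `C=C[C@@H:2]1[CH2:8][N:9](C(F)(F)F)[O:1][N:7]1C`, the exo carbon to dipole oxygen path at `C=C[C@@H:2]1[N:7](C)[O:1][CH2:8][N:9]1C(F)(F)F`, and the endo carbon to dipole carbon path at `C=C[C@H:2]1[CH2:8][N:9](C(F)(F)F)[O:1][N:7]1C`. For the endo carbon to dipole carbon path and for the exo carbon to dipole carbon path alike: this way round is one of two ways in which these two partners could add; calculation alone does not settle which way such partners take in an experiment. Each of these products has a ring of five atoms, and the vinyl group stays on C2. Within each way round, the endo and exo products carry the same bonds and are drawn as mirror images, but the configuration drawn at C2 is arbitrary: each path gives both enantiomers.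

Reading this as someone who makes molecules, I want three answers. How far has each new bond come at its transition state? How high is each barrier, counted from the same starting pair? What goes along with the barrier across the four paths?

The bond orders are of Wiberg's kind, in the IAO basis and the charges are IAO charges, at B3LYP-D3(BJ)/def2-SVP. Now put the optimised structures side by side, in the order just named. In the calculation, O1-C8 stands at 61% of its change in bond order at the transition state of the endo carbon to dipole oxygen path, and C2-N9 stands at 32% of its change in bond order. Swap the imine end for end and go exo: C2-C8 stands at 66% of its change in bond order at the transition state of the exo carbon to dipole carbon path, and O1-N9 stands at 37% of its change in bond order. Swap back and stay exo: O1-C8 stands at 63% of its change in bond order at the transition state of the exo carbon to dipole oxygen path, and C2-N9 stands at 27% of its change in bond order. Swap once again and go endo: C2-C8 stands at 69% of its change in bond order at the transition state of the endo carbon to dipole carbon path, and O1-N9 stands at 32% of its change in bond order. As for where each saddle point sits on its path, the transition state is central in all four paths.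

Now the heights. The level here is ωB97M-V/def2-TZVP//B3LYP-D3(BJ)/def2-SVP in the gas phase and the kind of energy electronic energy, save where another is named; a barrier is measured from the separated molecules. The calculation places the four transition states in rising order of the barrier in electronic energy above the separated molecules at ωB97M-V/def2-TZVP//B3LYP-D3(BJ)/def2-SVP in the gas phase: the endo carbon to dipole oxygen path, 4.8 kcal/mol; the exo carbon to dipole oxygen path, 6.9 kcal/mol; the exo carbon to dipole carbon path, 19.2 kcal/mol; the endo carbon to dipole carbon path, 20.6 kcal/mol. Within the pair that joins C8 to O1, the endo carbon to dipole oxygen path is favoured over the exo carbon to dipole oxygen path, of the paths computed. Put in figures, the barrier in electronic energy above the separated molecules at ωB97M-V/def2-TZVP//B3LYP-D3(BJ)/def2-SVP in the gas phase of the exo carbon to dipole oxygen path lies 2.1 kcal/mol above that of the endo carbon to dipole oxygen path. Between the two ways round, the barrier in electronic energy above the separated molecules at ωB97M-V/def2-TZVP//B3LYP-D3(BJ)/def2-SVP in the gas phase of the exo carbon to dipole carbon path lies 14.4 kcal/mol above that of the endo carbon to dipole oxygen path. The whole series spans a range of 15.8 kcal/mol between the lowest and the highest value of the barrier in electronic energy above the separated molecules at ωB97M-V/def2-TZVP//B3LYP-D3(BJ)/def2-SVP in the gas phase in the series.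

What tells the transition states apart? Which new bond has come further on the two oxygen paths? At the transition state of the endo carbon to dipole oxygen path, O1-C8 is further along than C2-N9, and at the transition state of the exo carbon to dipole oxygen path, C2-N9 is less advanced than O1-C8. And on the two carbon paths? C2-C8 is further along than O1-N9 at the transition state of the endo carbon to dipole carbon path, and C2-C8 is further along than O1-N9 at the transition state of the exo carbon to dipole carbon path.

Charges are the next thing to look at, starting from the dipole's carbon. In the calculation, in rising order of the charge on C2 at the transition state: the endo carbon to dipole carbon path, -0.03 e, and the exo carbon to dipole carbon path, -0.03 e, about the same; the endo carbon to dipole oxygen path, 0.05 e, and the exo carbon to dipole oxygen path, 0.05 e, about the same. Does the charge on C2 go along with the barrier here?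

Among the four paths, in every pair that differs in both, the lower barrier in electronic energy above the separated molecules at ωB97M-V/def2-TZVP//B3LYP-D3(BJ)/def2-SVP in the gas phase goes with the more positive charge on C2 at the transition state; in two further pairs the barrier differs though that charge does not.

The dipole's oxygen comes next, in rising order of the charge on O1 at the transition state: the endo carbon to dipole oxygen path, -0.37 e, and the exo carbon to dipole oxygen path, -0.36 e, about the same; the endo carbon to dipole carbon path, -0.31 e, and the exo carbon to dipole carbon path, -0.31 e, about the same. The imine's two atoms carry charges of their own, with N9 with a charge of -0.42 e at the transition state of the endo carbon to dipole oxygen path and C8 with a charge of -0.01 e. The exo form has N9 with a charge of -0.46 e at the transition state of the exo carbon to dipole oxygen path and C8 with a charge of 0.00 e. With the imine turned end for end, the calculation has C8 with a charge of -0.13 e at the transition state of the endo carbon to dipole carbon path and N9 with a charge of -0.34 e. The exo form of that pair has C8 with a charge of -0.14 e at the transition state of the exo carbon to dipole carbon path and N9 with a charge of -0.34 e.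

Now the products themselves: in rising order of the reaction energy in electronic energy between the separate, relaxed molecules of the two sides at ωB97M-V/def2-TZVP//B3LYP-D3(BJ)/def2-SVP in the gas phase: the endo carbon to dipole oxygen path, -25.7 kcal/mol, and the exo carbon to dipole oxygen path, -25.7 kcal/mol, about the same; the endo carbon to dipole carbon path, 4.3 kcal/mol, and the exo carbon to dipole carbon path, 4.3 kcal/mol, about the same. Does the reaction energy go along with the barrier here?

Among the four paths, in every pair that differs in both, the lower barrier in electronic energy above the separated molecules at ωB97M-V/def2-TZVP//B3LYP-D3(BJ)/def2-SVP in the gas phase goes with the lower reaction energy between the separate, relaxed molecules of the two sides; in two further pairs the barrier differs though the reaction energy does not.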